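The bonds to be made and broken in `CO[Si:8]C.c1ccc([SiH3:9])cc1>>CO[Si@@H:8](C)[SiH2:9]c1ccccc1` are three: Si8-Si9 forms, Si8-H9 forms, and Si9-H9 breaks. As drawn, from left to right, this step is an insertion of a silylene into the Si-H bond of a hydrosilane. In the first reactant, Si8 carries two substituents as drawn, a methoxy group bound through its oxygen and a methyl group, and it bears no hydrogen. In the second reactant, Si9 carries a phenyl ring and three hydrogens, and H9 is one of these three. On the right of the arrow, Si8 carries four substituents: the methoxy group, the methyl group, Si9 and the former H9. Si9 also carries four: the phenyl ring, two hydrogens and Si8. The substituents on Si8 go from two to four, while Si9 keeps its count and exchanges H9 for Si8. With four different substituents, Si8 is drawn as a stereocentre in the structure on the right. The methoxy group, the methyl group and the phenyl ring appear in none of the bond changes.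

What follows is electronic energy at B3LYP-D3(BJ)/def2-SVP in the gas phase, with each barrier counted from the complex of the two partners, wherever nothing else is named. By bond order is meant the Wiberg bond order in the IAO basis, by charge the IAO charge. The quantities to follow along the path are the three distances among Si8, Si9 and H9, the bond orders of the same three bonds, and the energy. Take Si8 and its two partners, Si9 and H9: at 23% of the stretch of the path in which the bonds change, the electronic energy at B3LYP-D3(BJ)/def2-SVP in the gas phase is 4.1 kcal/mol above the complex of the two partners, with Si8-Si9 at 2.95 Å (bond order 0.17), Si8-H9 at 2.20 Å (0.13), Si9-H9 at 1.51 Å (0.81).

Where does the transition state lie? The transition state lies at 72% of the stretch of the path in which the bonds change. How high does it stand? The calculation gives a barrier of 12.2 kcal/mol at B3LYP-D3(BJ)/def2-SVP in the gas phase, in electronic energy, above the complex of the two partners. Beside this value stands a barrier of 11.1 kcal/mol at ωB97M-V/def2-TZVP//B3LYP-D3(BJ)/def2-SVP in the gas phase, in electronic energy, above the complex of the two partners. How far have the three bonds come at the transition state? Early or late is judged here by the bond orders: on average the three forming and breaking bonds have come 59% of their way at the transition state (early under 40%, late over 60%), which makes it central; the place on the way, in per cent of the stretch, is a second measure. The path runs in one stage.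

The bond to look at now is Si9-H9, with Si8-Si9 and Si8-H9 beside it: at 99% of the stretch of the path in which the bonds change, the electronic energy at B3LYP-D3(BJ)/def2-SVP in the gas phase is 0.8 kcal/mol above the complex of the two partners, with Si8-Si9 at 2.30 Å (bond order 0.92), Si8-H9 at 1.56 Å (0.80), Si9-H9 at 2.25 Å (0.07). The path goes on beyond the point at 99% of that stretch: the energy there is still 35.5 kcal/mol above the minimum at the product end of the path. The step has a reaction energy of -34.7 kcal/mol at B3LYP-D3(BJ)/def2-SVP in the gas phase, in electronic energy, between the minima at the two ends of the path.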